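`COc1ccccc1[C:7]1=[CH:1][CH2:6][O:3][S@@:8](=O)[CH2:5]1>>COc1ccccc1[C:7]([CH:1]=[CH2:6])=[CH2:5].O=[S:8]=[O:3]`

`O=[S@@:8]1[CH2:5][CH:7]=[CH:1][CH2:6][O:3]1>>O=[S:8]=[O:3].[CH2:5]=[CH:7][CH:1]=[CH2:6]`

The two reactions drawn here belong to one class: read from left to right, each is a retro-hetero-Diels-Alder loss of sulfur dioxide from a sultine to a diene.

The same six-membered ring stands at the centre of the 2-methoxyphenyl member and of the hydrogen member. Going round it, C7 carries a double bond to C1, C1 is joined to the methylene carbon C6, C6 to the ring oxygen O3, O3 to the sulfur S8, S8 to the methylene carbon C5, and C5 back to C7. S8 also carries a second oxygen, outside the ring, by a double bond. In both members two bonds break, C5-S8 and C6-O3, and the ring opens into two molecules. The ring bonds left behind change as drawn: C5-C7 rises to a double bond, C1-C6 rises to a double bond, O3-S8 rises to a double bond, and C7-C1 drops to a single bond.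

The one change between the members lies on C7. In the hydrogen member C7 bears a hydrogen atom; in the 2-methoxyphenyl member it bears a benzene ring, with a methoxy group on the ring carbon next to the point of attachment. C7 is itself an atom of the six-membered ring, and its bond to the group stays in place. It stands next to C5, whose bond to S8 breaks. The methoxy group stands outside the six-membered ring.

Both members release sulfur dioxide, made up of S8, O3 and the second oxygen. The carbons C5, C7, C1 and C6 make up the diene: butadiene itself from the hydrogen member, and from the 2-methoxyphenyl member a butadiene that carries the group on the inner carbon C7.

The energies in both media rest on the geometries optimised in the gas phase; the barriers are told in electronic energy, all of them at B3LYP-D3(BJ)/def2-SVP; no lower barrier is named where the two lie within 1.0 kcal/mol; a barrier means, for both members, the height above the reactant at its lowest located minimum.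

The 2-methoxyphenyl member comes to a barrier of 19.6 kcal/mol in the gas phase, the hydrogen member to one of 21.5 kcal/mol; the gap is 1.9 kcal/mol, and the lower barrier is the 2-methoxyphenyl member's.

In a conductor-like polarizable continuum model of toluene the calculation gives 19.8 kcal/mol for the 2-methoxyphenyl member and 21.4 kcal/mol for the hydrogen member; between the two lies a gap of 1.6 kcal/mol, the 2-methoxyphenyl member being the lower.

The change from the gas phase to the conductor-like model of toluene moves the 2-methoxyphenyl member's barrier by +0.2 kcal/mol and the hydrogen member's by -0.1 kcal/mol; with its sign, as the hydrogen member's barrier less the 2-methoxyphenyl member's, the gap reads +1.9 kcal/mol and then +1.6 kcal/mol: a move of 0.3 kcal/mol.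

Taking the counted pairs of the class together, 240 pairs of 221 reactions, by size, the median move is 0.3 kcal/mol for a barrier and 0.2 kcal/mol for a gap, and eight gaps of ten move by 0.4 kcal/mol or less; where the gap is called in the gas phase, in 117 pairs, the order holds in the conductor-like model of toluene in 112, turns in none and is too close to call in 5; this pair is among those counted.

For a further pair of this class, carry the gap over from the gas phase to the conductor-like model of toluene unchanged and allow 0.4 kcal/mol, which covers eight cases of ten; against a gap's 0.2 kcal/mol, a barrier's own median move is 0.3 kcal/mol: more, but not twice as much; these numbers leave aside how near the continuum model comes to the truth.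

The gap of this pair moves by 0.3 kcal/mol, which lies within the 0.4 kcal/mol of eight in ten; the 2-methoxyphenyl member has the lower barrier in the gas phase and in the conductor-like model of toluene alike: the order holds.

How often such an estimate holds was counted on some computed cases of the class; for further cases it may hold less often.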